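`C/[N:1]=[N+:7](\C)[N-:5]C(=O)C(F)(F)F.FC(F)[C:2]#[CH:9]>>C[N:1]1[N:7](C)[N:5](C(=O)C(F)(F)F)[C:2](C(F)F)=[CH:9]1`

`CC(=O)[N-:5]/[N+:7](C)=[N:1]/C.FC(F)[C:2]#[CH:9]>>CC(=O)[N:5]1[N:7](C)[N:1](C)[CH:9]=[C:2]1C(F)F`

Taken from left to right as drawn, the one reaction is a 1,3-dipolar cycloaddition of an azimine to an alkyne and so is the other.

In the trifluoroacetyl member and the acetyl member alike, the left-hand side holds the same alkyne, with a difluoromethyl group on C2 and a hydrogen on C9, and an azimine chain of three nitrogens, N1, N7 and N5. Methyl groups stand on N1 and on N7; N7 carries the formal positive charge and N5 the formal negative charge, and a double bond joins N1 to N7. The right-hand side of each reaction is one molecule, a five-membered ring running N1, N7, N5, C2, C9, in which no formal charge remains. Two bonds are new on that side: N1-C9 forms and N5-C2 forms. No bond is lost outright. N1-N7 drops to a single bond, and C9-C2, triple on the left-hand side, drops to a double bond. The two members differ in the acyl group on N5: the trifluoroacetyl group in the one, the acetyl group in the other. On the left-hand side that group stands on the negative end of the chain; on the right-hand side it stands on the ring atom N5. On both sides its carbonyl carbon is bonded directly to N5, an atom that gains a bond. The three fluorines of the trifluoroacetyl member, three hydrogens in the acetyl member, sit further off, on the carbon beyond the carbonyl carbon.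

The same structures, optimised at B3LYP-D3(BJ)/def2-SVP, are used for both kinds of energy, and the harmonic frequencies come from that level; right-hand side less left-hand side, taken between the separate, relaxed molecules of the two sides: that is either member's reaction energy; lower means more negative or less positive, and a lower member is named only where the two differ by more than 1.0 kcal/mol; neither the level nor the medium changes: each number is a reaction energy at B3LYP-D3(BJ)/def2-SVP in the gas phase; free energy is meant at 298.15 K, with each molecule as an ideal gas at 1 atm; two molecules end as one in both reactions: translation and rotation are given up for vibration, a loss of entropy that the free energy counts and the electronic energy does not.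

Taken in electronic energy, the reaction energy is -69.6 kcal/mol in the trifluoroacetyl member's case and -72.2 kcal/mol in the acetyl member's, so that the acetyl member lies 2.6 kcal/mol lower.

The reaction energies in free energy are -50.8 kcal/mol (the trifluoroacetyl member) and -54.1 kcal/mol (the acetyl member); the acetyl member's reaction energy is the lower of the two, by 3.3 kcal/mol.

The difference, the acetyl member's reaction energy less the trifluoroacetyl member's, is itself a reaction energy: that of a formal exchange, the acetyl member's reaction run forwards and the trifluoroacetyl member's run backwards.

On going from electronic energy to free energy the reaction energy of the trifluoroacetyl member shifts by +18.8 kcal/mol, the one of the acetyl member by +18.1 kcal/mol; the difference reads -2.6 kcal/mol in electronic energy and -3.3 kcal/mol in free energy and so changes by 0.7 kcal/mol.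

Within the class (570 counted pairs from 377 reactions), the median sizes are 17.1 kcal/mol for the shift of a reaction energy and 0.7 kcal/mol for the change of a difference; in eight pairs out of ten the change stays at 1.3 kcal/mol or less; of 447 pairs with a lower member in electronic energy, that member is still the lower in free energy in 418, the other one in 1, and the call is too close in 28; this pair is part of that count.

For one more pair from the class, the difference in electronic energy is kept as the estimate in free energy, with 1.3 kcal/mol either way covering eight cases out of ten; the ranking is kept in 418 of 447 ranked pairs; for a single reaction energy the median shift is 17.1 kcal/mol, two times the difference's 0.7 kcal/mol or more; agreement between the two settings is counted; the accuracy of the harmonic treatment is a separate matter.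

Carried over unchanged, this pair's difference would be off by 0.7 kcal/mol, within the 1.3 kcal/mol allowed; in electronic energy as in free energy, the lower reaction energy belongs to the acetyl member.

How often such an estimate holds was counted on some computed cases of the class; for further cases it may hold less often.

With the geometries unchanged, a better level, ωB97M-V/def2-TZVP, gives electronic reaction energies of -65.8 kcal/mol for the trifluoroacetyl member and -69.7 kcal/mol for the acetyl member.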